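`C/[N:2]=[N+:7](\C)[N-:5]C(=O)C(F)(F)F.CO/[CH:3]=[CH:6]/C>>CO[C@@H:3]1[N:2](C)[N:7](C)[N:5](C(=O)C(F)(F)F)[C@H:6]1C`

`CC(=O)[N-:5]/[N+:7](C)=[N:2]/C.CO/[CH:3]=[CH:6]/C>>CO[C@@H:3]1[N:2](C)[N:7](C)[N:5](C(C)=O)[C@H:6]1C`

As drawn, from left to right, either reaction is a 1,3-dipolar cycloaddition of an azimine to an alkene.

Start with what the trifluoroacetyl member and the acetyl member share. The alkene is the same molecule in both: C3 carries a methoxy group and a hydrogen, C6 carries a methyl group and a hydrogen, and a double bond joins C3 and C6. The azimine core is the same too: a chain of N2, N7 and N5, with one methyl group on N2 and another on N7, a double bond between N2 and N7, a formal plus charge on N7 and a formal minus charge on N5. The reacting ends of the chain are N2 and N5. Two bonds form, N2-C3 and N5-C6. N2-N7 drops to a single bond, and C3-C6 drops to a single bond. Every connection between atoms in the reactants stays in the product.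

The one change sits on N5, an atom that gains a bond: the trifluoroacetyl member has a trifluoroacetyl group there, the acetyl member an acetyl group. Both groups are bonded to N5 through their carbonyl carbon. The difference lies on the carbon attached to that carbonyl carbon, which carries three fluorines in the trifluoroacetyl member and three hydrogens in the acetyl member.

Each product is a saturated five-membered ring, a triazolidine, made up of N2, N7, N5, C6 and C3, with no formal charges left. It keeps the methyl groups on N2 and N7, the methoxy group on C3, the methyl group on C6 and the member's own group on N5.

The kind of energy and the medium stay the same throughout: electronic energy, in the gas phase; both levels are asked on one set of geometries, optimised at B3LYP-D3(BJ)/def2-SVP; the zero of both barriers is the separated molecules; no lower barrier is named where the two lie within 1.0 kcal/mol.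

For the trifluoroacetyl member the barrier at B3LYP-D3(BJ)/def2-SVP is 4.7 kcal/mol, for the acetyl member it is 7.1 kcal/mol, a gap of 2.4 kcal/mol with the trifluoroacetyl member as the lower.

The trifluoroacetyl member's barrier stands at 13.4 kcal/mol and the acetyl member's at 13.9 kcal/mol at ωB97M-V/def2-TZVP; the gap, 0.5 kcal/mol, is too close to call.

The trifluoroacetyl member's barrier moves by +8.7 kcal/mol from B3LYP-D3(BJ)/def2-SVP to ωB97M-V/def2-TZVP, the acetyl member's by +6.8 kcal/mol; taken as the acetyl member's barrier less the trifluoroacetyl member's, the gap is +2.4 kcal/mol at B3LYP-D3(BJ)/def2-SVP and +0.5 kcal/mol at ωB97M-V/def2-TZVP, a move of 1.9 kcal/mol.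

Among 189 counted pairs that 162 reactions of the class form, 7.7 kcal/mol is the median size of a barrier's move and 0.8 kcal/mol that of a gap's; eight of ten gaps move by 1.4 kcal/mol or less; among the 117 pairs with a called gap at B3LYP-D3(BJ)/def2-SVP the order is the same at ωB97M-V/def2-TZVP for 91, the other way round for none and too close to call for 26; this pair is among those counted.

For a further pair of this class, what the gap is at B3LYP-D3(BJ)/def2-SVP serves as the estimate at ωB97M-V/def2-TZVP, and 1.4 kcal/mol is what eight of ten keep within; the barriers themselves move at least twice as far: 7.7 kcal/mol in the median against 0.8 kcal/mol; what is counted is how the change of level carries through a pair, not the error of either level.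

Worked on this pair: a move of 1.9 kcal/mol, beyond the 1.4 kcal/mol that eight of ten keep; the order of the two is called at B3LYP-D3(BJ)/def2-SVP and too close to call at ωB97M-V/def2-TZVP.

How often such an estimate holds was counted on some computed cases of the class; for further cases it may hold less often.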